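Which way round does the ylide add to the alkyne, and how high is the barrier each way?

Let us start with the drawings, because a good deal can be read off them before any calculation. One molecule is `Fc1ccc([C:4]#[N+:5][CH2-:3])cc1`. Walk along its chain: a methylene end, C3, carries the formal negative charge; next to it stands N5 with the formal positive charge; and N5 is joined by a triple bond to C4. C4 carries a phenyl ring with a fluorine at the para position. The other molecule is `C[C:1]#[C:9]c1ccco1`. Its triple bond joins C1 and C9. C1 carries a methyl group, and C9 carries a furan ring, attached through the ring carbon next to the oxygen. Neither alkyne carbon has a hydrogen on it, and the two alkyne ends carry different groups, so the orientation of the addition is a real question.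

The ylide must reach the alkyne with both of its ends, C3 and C4, and there are two ways to pair them. Path 2 is drawn as `Fc1ccc([C:4]#[N+:5][CH2-:3])cc1.C[C:1]#[C:9]c1ccco1>>C[C:1]1=[C:9](c2ccco2)[C:4](c2ccc(F)cc2)=[N:5][CH2:3]1`. Here C4-C9 forms and C3-C1 forms, which puts the furan-bearing carbon beside the fluorophenyl-bearing carbon in the product. Path 1 is drawn as `Fc1ccc([C:4]#[N+:5][CH2-:3])cc1.C[C:1]#[C:9]c1ccco1>>C[C:1]1=[C:9](c2ccco2)[CH2:3][N:5]=[C:4]1c1ccc(F)cc1`. Here C4-C1 forms and C3-C9 forms, which puts the furan-bearing carbon beside the methylene carbon instead. The new ring in either drawn product has five atoms, one of them nitrogen. On both paths C4-N5 and C1-C9 drop from triple to double bonds, and neither aromatic-looking substituent ring takes part in the new bonds.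

Now, what would one expect from the structures alone? The forecaster reasoned that C3 would be the nucleophilic end of the ylide, a premise that is probably mistaken, since in such a nitrile ylide that end is usually the nitrile carbon, C4. From that premise, the forecaster reasoned that attack of C3 on C1 would push electron density onto C9, where the furan ring could spread it. The forecaster argued that attack of C3 on C9 would leave that density on C1, with only a methyl group to receive it. The forecaster expected that path 2 would have the lower barrier.

Barriers are counted from the separated molecules; unless something else is named they are given in electronic energy, in the gas phase, at ωB97M-V/def2-TZVP//B3LYP-D3(BJ)/def2-SVP. The blind forecast that path 2 would have the lower barrier does not hold: the barrier in electronic energy above the separated molecules at ωB97M-V/def2-TZVP//B3LYP-D3(BJ)/def2-SVP in the gas phase on path 1, 8.5 kcal/mol, and that on path 2, 8.1 kcal/mol, are about the same.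

With those heights in hand, let us walk each path up to its saddle point and look at the two new bonds there. The bond orders are of Wiberg's kind, in the IAO basis and the charges are IAO charges, at B3LYP-D3(BJ)/def2-SVP. Path 1 shows lengths of 2.48 Å for C4-C1 and 2.49 Å for C3-C9 at the transition state of path 1. C4-C1 and C3-C9 are about equally far along at the transition state of path 1. Turning to path 2, C4-C9 at the transition state of path 2, 2.49 Å, is longer than C3-C1, 2.44 Å. Even so, at the transition state of path 2, C3-C1 and C4-C9 are about equally far along. As for the place of the saddle point along the way, the transition state is early in both paths.

Now set the two barriers side by side. The barrier in electronic energy above the separated molecules at ωB97M-V/def2-TZVP//B3LYP-D3(BJ)/def2-SVP in the gas phase of path 2 and that of path 1 lie 0.4 kcal/mol apart, which counts as about the same. Path 2 and path 1 lie too close to name a winner.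

Where, then, do the two saddle points differ? Take the ylide carbon that carries the fluorophenyl ring: the charge on C4 at the transition state of path 2, 0.05 e, is more positive than that at the transition state of path 1, -0.01 e. Then the methylene end: the charge on C3 at the transition state of path 1, -0.21 e, is more positive than that at the transition state of path 2, -0.25 e. The alkyne carbons deserve a look as well. Path 1 has a charge of -0.03 e on C1 at the transition state of path 1 and a charge of -0.13 e on C9. Path 2 has a charge of -0.04 e on C1 at the transition state of path 2 and a charge of -0.10 e on C9.

Beyond the saddle points lie the two ring products. The reaction energy in electronic energy between the separate, relaxed molecules of the two sides at ωB97M-V/def2-TZVP//B3LYP-D3(BJ)/def2-SVP in the gas phase on path 1, -95.4 kcal/mol, and that on path 2, -94.9 kcal/mol, are about the same.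

One further pair of barriers remains for you to set beside the first pair: the barrier in electronic energy above the separated molecules at B3LYP-D3(BJ)/def2-SVP in the gas phase on path 1, 5.5 kcal/mol, and that on path 2, 5.4 kcal/mol, are about the same.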